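`[CuH:1]<-1(<-[CH:3](CNc2sc(-c3sc(cc3)[N+](=O)[O-])nn2)=[CH2:4]1)<-[C]1N(c2c(C)cc(cc2C)C)C=CN1c1c(C)cc(cc1C)C`

The organic partner here is an alkene with a terminal methylene, and it sits side-on on Cu1 through C3 and C4: `[CuH:1]<-1(<-[CH:3](CNc2sc(-c3sc(cc3)[N+](=O)[O-])nn2)=[CH2:4]1)<-[C]1N(c2c(C)cc(cc2C)C)C=CN1c1c(C)cc(cc1C)C>>[Cu:1]([CH2:4][CH2:3]CNc1sc(-c2ccc([N+](=O)[O-])s2)nn1)<-[C]1N(c2c(C)cc(cc2C)C)C=CN1c1c(C)cc(C)cc1C`. Take the drawing slowly, one part at a time. C4 is that methylene, and C3 carries one hydrogen and a side chain. That side chain is a methylene amine group ending in linked five-membered aromatic rings that contain sulfur and nitrogen, with a nitro group on the last ring. What else sits on the metal? Cu1 also carries the hydride H1, bonded directly to it, and one further ligand. In the starting complex Cu1 bears a dimesityl imidazolylidene carbene. Now, what kind of step do you have in front of you? The drawing shows an insertion of an alkene into a copper-hydrogen bond that leaves copper on the end carbon. Which atoms take part? As the drawing has it, C3-H1 forms while Cu1-H1 and Cu1-C3 break. Keep your eye on H1, the atom that travels, and on the C3-C4 unit that receives it. Now turn from the drawing to the calculation. Behind the energies and coordinates stands a neural network potential, OrbMol v2; the potential was trained to reproduce ωB97M-V/def2-TZVPD, and geometries and energies carry a correction from a small network, which learned at that level from related steps but from none that leave copper on the end carbon. The drawing still leaves some questions open, and you meet them before the figures. Which way round does the alkene add to the copper-hydrogen unit? The direction of addition was set by the drawing and not chosen by the calculation, and the direction that puts Cu1 on C3 is not told here. Does the hydride have another target on this molecule? Whether the hydride would take another group of the molecule first was not examined. Which spin state applies? All three points were treated with paired spins, as a singlet. Now walk to the transition state, and begin with the new bond. C3-H1 is 1.58 Å at the saddle point. What has happened to the bond H1 is leaving? In the reactant form Cu1-H1 is 1.57 Å, at the transition state 1.62 Å. And the link between Cu1 and C3? Cu1-C3 is 2.02 Å both in the reactant form and at the transition state. What of the alkene itself? C3-C4 passes from 1.38 Å in the reactant form to 1.44 Å at the saddle. And the product form? No bond lengths are quoted for the end, as too few were checked. Now the energies. The zero is the starting form, with gas-phase electronic energy. Going up from there, the step meets an activation barrier of 14.7 kcal/mol. The path was followed from one initial conformer. The step also carries an activation barrier of 36.9 kcal/mol for the way back. Counted from the start, the final form is 22.2 kcal/mol lower. What do these energies contain? Zero-point energy is left out of the electronic energies, and a hydrogen moves in this step.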